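Let us begin with what the forecaster has on the board: the drawn structures, the bonds that change, the level and the medium. It has no number from the calculation. We write the reaction across the top: `CC(COC(N1CCC(N2CCC(CC2)[C:4]([c:5]2ccc(cc2)S(=O)(c2ccc(cc2)OC)=O)=[CH2:1])CC1)=O)C.C[CH:2]C>>O(C(=O)N1CCC(N2CCC(CC2)[C:4]([c:5]2ccc(S(=O)(=O)c3ccc(cc3)OC)cc2)[CH2:1][CH:2](C)C)CC1)CC(C)C`. In kind, the step is an addition of a carbon radical to the methylene carbon of a vinyl arene. C1 is the methylene carbon, C4 is its partner in the double bond, C5 is the ring carbon bonded to C4, and C2 is the radical carbon of the isopropyl radical. C4 also carries a piperidine ring. C1-C2 is the new bond and C1-C4 falls to a single bond, so in the product the radical centre sits on C4.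

Now we follow the forecaster's reasoning. The forecaster reasoned that C1 should be the easiest carbon to attack, since it carried only hydrogens. The developing radical at C4 should draw on delocalisation into the ring bearing C5. The forecaster reasoned that the sulfonyl group would pull electron density from that ring. The isopropyl radical was thought to be nucleophilic. The forecaster expected polar charge transfer from this radical to the ring to lower the barrier a little. It judged that the piperidinyl substituent on C4 would twist the ring and cost some overlap at the transition state. The forecaster assumed that the weakly bound partners would sit slightly below the separated ones. Going to free energy should add a little, since the soft modes should stiffen at the saddle point. From all this the forecaster inferred one figure for the barrier. The forecaster thought the step clearly exothermic, and it reasoned that the transition state should be early. It expected the forming bond C1-C2 to be long there.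

Now to the numbers. For these, numbers mean gas-phase free energy (low modes treated after Grimme, 298 K, 1 atm), measured from the two partners' complex. OrbMol v2 (a neural network potential) supplied both energies and geometries.

How high is the climb? We find a 7.5 kcal/mol barrier. The blind forecast of 7.0 kcal/mol for the barrier proved 0.5 kcal/mol too low. Next on the board goes a -25.7 kcal/mol reaction energy, between the path's two minima. The barrier starts from a single arrangement and conformer of the partners, and a lower one may exist.

Now the geometry. The bond between the two alkene carbons shows a C1-C4 separation of 1.33 Å at the start of the path, C1-C4 at 1.36 Å in the transition state and C1-C4 at 1.50 Å at the product end. The bond from C4 into the ring shows C4-C5 at 1.49 Å at the reactant end, C4-C5 at 1.48 Å in the transition state and C4-C5 at 1.42 Å at the product end of the path. One question remains on the board, the new bond. We write C1-C2 at 1.54 Å at the path's product end beside a C1-C2 length of 2.31 Å in the transition state. The forecast of 2.35 Å for C1-C2 was 0.04 Å too long. The potential aims to copy ωB97M-V/def2-TZVPD.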